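The forecaster had the drawn structures, the list of bonds that change, the level and the medium; no energy, distance or bond order of the calculation was available to it. To fix the names, partner A is `[CH2:1]=[CH:9][C:3](=[CH2:5])Cl`, which bears C1, C3, C5 and C9, and partner B is `O=C1[CH:7]=[CH:8]CO1`, which bears C7 and C8. The drawings settle the connectivity. In partner A, C1 and C5 are the two methylene ends of a four-carbon chain, C9 and C3 are its inner atoms, and chlorine stands on C3. In partner B, C7 and C8 share the double bond of a five-membered lactone ring; C7 is attached to the carbonyl carbon and C8 to the ring methylene group. C1-C8 forms and C5-C7 forms, and a new six-membered carbocycle is thereby fused to the lactone. C9-C3 rises to a double bond. C1-C9 drops to a single bond, and C3-C5 and C8-C7 each drop to a single bond as well.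

From these structures the forecaster reasoned that conjugation with the carbonyl group would concentrate the empty orbital of the lactone on C8. The bond to C8 was therefore expected to be the tighter of the two new contacts at the transition state, and the bond to C7 was expected to be the looser one. The forecaster thought that chlorine would act as a weak donor toward C5. It reasoned that pairing C5 with the carbonyl-bearing carbon should be the less favourable electronic match, so that the inequality of the two contacts should stay moderate. For the energy, the forecaster judged that a dienophile with one activating group should give an ordinary cycloaddition barrier, and that the pairing and the constrained lactone should push it somewhat upward. It pictured the ring as roughly midway in its formation, and the transition state would then be central.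

The geometry comes first. The optimised endo saddle point, in which the reacting atoms form a ring of six atoms, has a C1-C8 distance of 2.19 Å at the transition state. The forecast of 2.15 Å for C1-C8 came out 0.04 Å too short, which counts as a hit. The other new contact appears with a C5-C7 distance of 2.31 Å. On that second distance, the forecast of 2.35 Å for C5-C7 came out 0.04 Å too long, which counts as a hit.

The height of the saddle point needs a convention: the level is ωB97M-V/def2-TZVP//B3LYP-D3(BJ)/def2-SVP in the gas phase and the energies are given in electronic energy, unless something else is named; a barrier is counted from the separated molecules. The calculation then gives a barrier of 21.1 kcal/mol in electronic energy above the separated molecules at ωB97M-V/def2-TZVP//B3LYP-D3(BJ)/def2-SVP in the gas phase. As to this energy, the blind forecast of 22.0 kcal/mol for the barrier in electronic energy above the separated molecules at ωB97M-V/def2-TZVP//B3LYP-D3(BJ)/def2-SVP in the gas phase came out 0.9 kcal/mol too high, which counts as a hit.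

What remains is how far bonding has come at the saddle point. For this question, the bond orders are of Wiberg's kind, in the IAO basis and the charges are IAO charges, at B3LYP-D3(BJ)/def2-SVP. By that count, the two forming bonds have made 35% of their change in bond order on average at the transition state. The blind forecast that the transition state would be central does not hold: the transition state is early.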